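I have this step, `CC[n:1]1[n:3][c:6](-c2cccc(Cl)c2)[o:8][c:4]1=O>>CC[N-:1][N+:3]#[C:6]c1cccc(Cl)c1.O=[C:4]=[O:8]`: how high is its barrier, how far does that figure depend on the kind of calculation, and what do I allow for on a next step of its class?

Start with the bonds: C6-O8 and N1-C4 have to break, and the drawing shows no bond forming between atoms that were apart. As drawn, from left to right, this step is a loss of carbon dioxide from a 1,3,4-oxadiazol-2(3H)-one to a nitrile imine. Now let us read the reactant. It is one molecule built on a five-membered ring, which runs from N1 through N3, C6, O8 and C4 and back to N1. N1 carries the ethyl group. C6 carries the meta-chlorophenyl group and stands between N3 and O8. C4 stands between O8 and N1 and carries the carbonyl oxygen outside the ring. The two breaking bonds lie on opposite sides of O8 and C4, so cutting them opens the ring and gives two molecules. One of them is carbon dioxide, made of C4, O8 and the carbonyl oxygen: C4-O8 rises to a double bond, and C4 now bears two double bonds to oxygen. The other is an open chain in which C6 and N3 are joined by a triple bond. In that chain N3 bears a formal positive charge, and N1, now bonded to N3 and the ethyl group, bears a formal negative charge.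

Barriers from the reactant at its lowest located minimum, in electronic energy, in the gas phase, on geometries optimised at B3LYP-D3(BJ)/def2-SVP. Between B3LYP-D3(BJ)/def2-SVP and ωB97M-V/def2-TZVP this step's barrier moves by +6.2 kcal/mol: from 55.1 kcal/mol to 61.3 kcal/mol. For that change the class's median is +5.7 kcal/mol over 92 steps computed alike; eight of ten lie between +5.0 kcal/mol and +6.7 kcal/mol; this step lies inside that span. What to allow for on a next step of this class computed alike: 1.0 kcal/mol around the barrier at B3LYP-D3(BJ)/def2-SVP with the class's median added, as in eight of ten or more of these steps. This step's own barriers, 55.1 kcal/mol at B3LYP-D3(BJ)/def2-SVP and 61.3 kcal/mol at ωB97M-V/def2-TZVP, differ by 6.2 kcal/mol; adding the median gives 60.8 kcal/mol and leaves 0.5 kcal/mol: within the allowance. The 92 steps counted include this step.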